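I read the drawing first: `Fc1c(F)c(F)c([C@@H:3]2O[CH2:9][CH:5]=[CH:7]2)c(F)c1F>>Fc1c(F)c(F)c(-[c:3]2o[cH:9][cH:5][cH:7]2)c(F)c1F.[H][H]`. C3 carries the pentafluorophenyl group and H3. C9 carries H9 and one further hydrogen. The ring oxygen joins C3 and C9. C7 is bonded to C3, C5 is bonded to C9, and C5 and C7 share the double bond.

As drawn, from left to right, this step is a loss of dihydrogen from a five-membered ring (a 1,4-elimination across the ring).

I list the changes. H3-H9 forms. H3-C3 breaks. C9-H9 breaks. C3-C7 rises to a double bond. C5-C9 rises to a double bond. C7-C5 drops to a single bond. The ring ends as a furan with the aryl group on C3.

Before any number, I take up a blind forecast made from these structures. The forecaster reasoned that the two carbon-hydrogen bonds would be largely broken at the point where H3-H9 would be only partly made. It expected the ring to gain its stabilization only late. It thought the aryl group should change the barrier only marginally. The forecaster judged that the exchange would be costly, with H3-C3 and C9-H9 breaking and H3-H9 forming. It thought the gain from the furan ring would be modest, so the step should run uphill. It expected conjugation of the aryl group into the furan to trim that cost somewhat.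

Now I need a number for the climb. What follows is electronic energy at ωB97M-V/def2-TZVP on geometries from B3LYP-D3(BJ)/def2-SVP in the gas phase wherever nothing else is named, with each barrier counted from the reactant at its lowest located minimum. The calculation finds a 55.2 kcal/mol barrier in electronic energy above the reactant at its lowest located minimum at ωB97M-V/def2-TZVP//B3LYP-D3(BJ)/def2-SVP in the gas phase. The blind forecast of 50.0 kcal/mol for the barrier in electronic energy above the reactant at its lowest located minimum at ωB97M-V/def2-TZVP//B3LYP-D3(BJ)/def2-SVP in the gas phase was 5.2 kcal/mol too low.

That is my anchor, so I move through the kinds of energy one at a time. Zero-point energy is my next stop, and there I have a 50.3 kcal/mol barrier in electronic energy with zero-point energy above the reactant at its lowest located minimum at ωB97M-V/def2-TZVP//B3LYP-D3(BJ)/def2-SVP in the gas phase. Enthalpy comes next, with a 50.0 kcal/mol barrier in enthalpy above the reactant at its lowest located minimum at ωB97M-V/def2-TZVP//B3LYP-D3(BJ)/def2-SVP in the gas phase.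

The free energy of activation is the free-energy difference between the saddle point and the reactant, the quantity that enters the rate constant of the step.

The harmonic treatment gives a 50.5 kcal/mol barrier in free energy (harmonic, 1 atm) above the reactant at its lowest located minimum at ωB97M-V/def2-TZVP//B3LYP-D3(BJ)/def2-SVP in the gas phase. Treating the low modes after Grimme brings a 50.6 kcal/mol barrier in free energy (low modes after Grimme, 1 atm) above the reactant at its lowest located minimum at ωB97M-V/def2-TZVP//B3LYP-D3(BJ)/def2-SVP in the gas phase. Then I switch the standard state. The harmonic treatment now gives a 50.5 kcal/mol barrier in free energy (harmonic, 1 M) above the reactant at its lowest located minimum at ωB97M-V/def2-TZVP//B3LYP-D3(BJ)/def2-SVP in the gas phase. The Grimme treatment now gives a 50.6 kcal/mol barrier in free energy (low modes after Grimme, 1 M) above the reactant at its lowest located minimum at ωB97M-V/def2-TZVP//B3LYP-D3(BJ)/def2-SVP in the gas phase.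

Next I ask where the count starts. Taking the minimum at the reactant end of the path as the zero, I get a 55.2 kcal/mol barrier in electronic energy above the minimum at the reactant end of the path at ωB97M-V/def2-TZVP//B3LYP-D3(BJ)/def2-SVP in the gas phase.

Last, I go to where the step leads. The path has a 13.1 kcal/mol reaction energy in electronic energy between the minima at the two ends of the path at ωB97M-V/def2-TZVP//B3LYP-D3(BJ)/def2-SVP in the gas phase. It also has an 8.6 kcal/mol reaction energy in electronic energy between the minima at the two ends of the path at B3LYP-D3(BJ)/def2-SVP in the gas phase. The step has a 13.9 kcal/mol reaction energy in electronic energy between the separate, relaxed molecules of the two sides at ωB97M-V/def2-TZVP//B3LYP-D3(BJ)/def2-SVP in the gas phase. The blind forecast of 14.0 kcal/mol for the reaction energy in electronic energy between the separate, relaxed molecules of the two sides at ωB97M-V/def2-TZVP//B3LYP-D3(BJ)/def2-SVP in the gas phase was 0.1 kcal/mol too high, which counts as a hit.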